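At the reactant end of the path stand two molecules, the alkyne and the sulfenic acid, and the step between them is drawn as `[CH:5]#[CH:3].CC(=O)OC[S:9][OH:2]>>CC(=O)OC[S@:9]([CH:3]=[CH2:5])=[O:2]`. As drawn, from left to right, this step is a syn addition of a sulfenic acid to an alkyne over five centres, giving the vinyl sulfoxide. On the left, the alkyne consists of C3 and C5, joined by a triple bond, with one hydrogen on each carbon. The sulfenic acid has S9 in the middle of a short chain: S9 carries O2 on one side and a methylene carbon on the other, and that methylene carbon leads through an oxygen atom to the ester group. H2 is the hydrogen on O2. On the right, all of these atoms stand in one molecule. S9 is now bonded to C3, the former H2 sits on C5, and O2 stays on S9, drawn with a double bond and carrying no hydrogen. The ester group stays as it was drawn. Reading the two sides against each other gives the list of changes: the C3-S9 bond forms, the C5-H2 bond forms, and the O2-H2 bond breaks. C5-C3 is drawn triple on the left and double on the right. The atoms at the centre of the change are therefore H2, O2, S9, C3 and C5, and H2 is the one atom that passes from one partner to the other.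

The path between the two ends is a matter for the calculation. Unless something else is named, barriers are counted from the complex of the two partners and given in electronic energy, in the gas phase, at B3LYP-D3(BJ)/def2-SVP. The bond orders are of Wiberg's kind, in the IAO basis and the charges are IAO charges. Where on the path does the transition state lie? 49% of the stretch of the path in which the bonds change lies before the transition state. At that point the bonds to look at are O2-H2, C5-H2 and C3-S9. 49% into the stretch of the path in which the bonds change, the electronic energy at B3LYP-D3(BJ)/def2-SVP in the gas phase stands at 18.7 kcal/mol above the complex of the two partners; C5-H2 is 1.44 Å long (bond order 0.37), C3-S9 is 2.34 Å long (0.41), O2-H2 is 1.17 Å long (0.51). How high is the barrier? The calculation gives a barrier of 18.7 kcal/mol above the complex of the two partners, in electronic energy at B3LYP-D3(BJ)/def2-SVP in the gas phase. Beside it stands a barrier of 22.9 kcal/mol above the complex of the two partners, in electronic energy at ωB97M-V/def2-TZVP//B3LYP-D3(BJ)/def2-SVP in the gas phase. How far have the three bonds gone at the transition state? At the transition state the three forming and breaking bonds stand, on average, at 42% of their change in bond order; under 40% counts as early and over 60% as late, so it is central; the per cent of the stretch measures something else, the place on the way. H2 is the atom shared by two of the changing bonds. O2-H2 and C5-H2 are about equally far along at the transition state. Along the path the bonds change in one stage.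

Then the bonds to look at are C3-S9, C5-H2 and O2-H2 once more. 100% into the stretch of the path in which the bonds change, the electronic energy at B3LYP-D3(BJ)/def2-SVP in the gas phase stands at 9.3 kcal/mol below the complex of the two partners; C5-H2 is 1.10 Å long (bond order 0.89), C3-S9 is 1.94 Å long (0.81), O2-H2 is 2.00 Å long (0.04). The path goes on beyond the point at 100% of that stretch: the energy there is still 8.2 kcal/mol above the minimum at the product end of the path. The step has a reaction energy that comes to -17.5 kcal/mol between the minima at the two ends of the path, in electronic energy at B3LYP-D3(BJ)/def2-SVP in the gas phase.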